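`Cn1c(-c2ccc(C)c([c:9]2)N(C(=O)c2ccc(OCc3ncccc3)cc2)C[CH:3]=[CH2:6])cnc1C`

The bonds at stake are C3-C9 and C6-C3, in the step `Cn1c(-c2ccc(C)c([c:9]2)N(C(=O)c2ccc(OCc3ncccc3)cc2)C[CH:3]=[CH2:6])cnc1C>>c1(ccc(C(N2C[C@@H:3]([c:9]3c(-c4cnc(C)n4C)ccc(C)c32)[CH2:6])=O)cc1)OCc1ncccc1`. In kind, the step is a five-membered ring closure by an aryl radical on an allyl group. C3-C9 is the new bond, and no bond is drawn as breaking outright; C6-C3, the double bond of the allyl group, turns into a single bond. C9 is the aryl carbon that carries the radical. It stands between the ring carbon bearing the amide nitrogen and the ring carbon bearing the dimethylimidazole ring, and a methyl group sits on the aryl ring next to the nitrogen-bearing carbon. C3 is the inner alkene carbon, joined through a methylene group to that same nitrogen. C6 is the terminal carbon, which bears the unpaired electron in the product. The nitrogen also carries the aroyl group with its pyridylmethoxy substituent. How close do C9 and C3 come at the saddle point, and how much has the C6-C3 bond stretched there? The alkene of the reactant shows C6-C3 at 1.33 Å at the path's start. The transition state has C3-C9 at 2.35 Å in the transition state, alongside a C6-C3 distance of 1.34 Å in the transition structure. The closed ring has C3-C9 measuring 1.53 Å at the path's end, with C6-C3 measuring 1.48 Å at the path's end. How high is the barrier, and where does the step finish in energy? Throughout, numbers mean gas-phase electronic energy, counted from the starting minimum. The coordinates and energies come from OrbMol v2 (a neural network potential). The ring closure has a barrier that comes to 1.0 kcal/mol. The calculation places the step at a -36.5 kcal/mol reaction energy from the first minimum to the last. The path started from one initial conformer. The potential mimics ωB97M-V/def2-TZVPD.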